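I start with what is drawn. One reactant is `CC(=O)[C:4]#[N+:5][O-:7]`. C4 carries an acetyl group and is triply bonded to N5. N5 bears a formal positive charge, and O7 next to it bears a formal negative charge. The other reactant is `C/[CH:8]=[CH:1]\C#N`. C1 carries a cyano group. C8 carries a methyl group. The two are joined by a double bond, and both substituents are drawn on the same side of it.

Now the product, `CC(=O)[C:4]1=[N:5][O:7][C@H:8](C)[C@@H:1]1C#N`. It holds a ring. I walk around it: C4, N5, O7, C8, C1, and back to C4. Five atoms. The acetyl group still sits on C4, the methyl group on C8, the cyano group on C1.

I list the bonds. C4-C1 forms. O7-C8 forms. The bond C4-N5 drops to a double bond. The bond C1-C8 drops to a single bond. The formal charges on N5 and O7 are gone in the product. At the transition state the reacting atoms form a ring of five atoms.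

What is open? How long are the two new bonds at points along the way? Where on the path does the transition state lie? Do the bonds change in one go or in separate stages? How high is the barrier?

I need conventions. For energies, the level is B3LYP-D3(BJ)/def2-SVP in the gas phase and the energies are given in electronic energy, unless something else is named; a barrier is counted from the complex of the two partners. For the bonds, the bond orders are of Wiberg's kind, in the IAO basis.

I walk from the reactant end. I look at the two gaps, C4 to C1 and O7 to C8, at a point near the start of the stretch. In the calculation, at 26% of the stretch of the path in which the bonds change the electronic energy at B3LYP-D3(BJ)/def2-SVP in the gas phase is 15.9 kcal/mol above the complex of the two partners, with C4-C1 at 2.40 Å (bond order 0.15), O7-C8 at 2.33 Å (0.15).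

Next question: where is the top? According to the computed path, the transition state lies at 40% of the stretch of the path in which the bonds change. By another measure, judged by how far the bond changes have come, the transition state is early.

Now the manner of the change. Along the path the bonds change in one stage. I ask where each new bond reaches its midpoint. C4-C1 is half changed at 53% of the stretch of the path in which the bonds change. O7-C8 is half changed at 56% of that stretch.

I move on, past the top, toward the product end. I look again at the same two distances and at their bond orders. On the computed path, at 73% of the stretch of the path in which the bonds change the electronic energy at B3LYP-D3(BJ)/def2-SVP in the gas phase is 3.5 kcal/mol above the complex of the two partners, with C4-C1 at 1.86 Å (bond order 0.74), O7-C8 at 1.87 Å (0.63).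

What remains is the height of the climb. The path's own level yields a barrier of 17.8 kcal/mol in electronic energy above the complex of the two partners at B3LYP-D3(BJ)/def2-SVP in the gas phase. On the same geometries, the second level comes out with a barrier of 19.6 kcal/mol in electronic energy above the complex of the two partners at ωB97M-V/def2-TZVP//B3LYP-D3(BJ)/def2-SVP in the gas phase.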